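What the forecaster could see in this case was a drawing of the reaction and the list of bonds that change; what it could not see was any number from the calculation. The step as drawn is `C[S@:3](=[O:5])[S:6][CH2:9]Cc1ccccc1>>C[S:3][OH:5].c1ccc(C[CH:9]=[S:6])cc1`. The step drawn here, read from left to right, is a syn elimination of a thiosulfinate over five centres, giving a thiocarbonyl compound and a sulfenic acid. In the reactant, S3 carries a methyl group and the oxygen O5, and it is joined to S6. S6 is joined to C9, and C9 bears H9 and a benzyl group. H9-O5 forms, while H9-C9 and S6-S3 break. In the same step S3-O5 drops to a single bond and C9-S6 rises to a double bond. The reacting atoms H9, O5, S3, S6 and C9 form a ring of five atoms at the transition state.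

From these structures one would expect a single concerted act, with O5 reaching over to take H9 from C9 as the sulfur-sulfur bond breaks. The forecaster reasoned that this bond would be weak and long, so that its cleavage should cost less than the carbon-sulfur cleavage in the related eliminations of sulfoxides. The forecaster reasoned that the benzyl group would give little help, since a methylene group would stand between the phenyl ring and the forming double bond. The methyl group on S3 was thought to be a spectator. The forecaster argued that the thiocarbonyl product would not be especially stable. It thought the hydrogen shift through the ring would be awkward at the oxygen-sulfur angle. The forecaster concluded that these costs would offset part of the gain from the weak bond, and from this balance it arrived at one figure for the barrier. For the geometry, the forecaster expected a fairly synchronous transfer with H9 close to midway between C9 and O5. It thought the step would be somewhat endothermic, and it expected the lengths at H9 to lie slightly past the midpoint of the transfer. The forecaster concluded that the transition state would be central.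

Barriers are counted from the reactant at its lowest located minimum; unless something else is named they are given in electronic energy, in the gas phase, at ωB97M-V/def2-TZVP//B3LYP-D3(BJ)/def2-SVP. Overall the step carries a 22.8 kcal/mol reaction energy in electronic energy between the separate, relaxed molecules of the two sides at ωB97M-V/def2-TZVP//B3LYP-D3(BJ)/def2-SVP in the gas phase. Between the two sides the calculation locates a saddle point with a single imaginary frequency of 1344i cm-1. The ascent to this saddle point is a barrier in electronic energy above the reactant at its lowest located minimum at ωB97M-V/def2-TZVP//B3LYP-D3(BJ)/def2-SVP in the gas phase that comes to 29.6 kcal/mol. The blind forecast of 28.0 kcal/mol for the barrier in electronic energy above the reactant at its lowest located minimum at ωB97M-V/def2-TZVP//B3LYP-D3(BJ)/def2-SVP in the gas phase lies 1.6 kcal/mol under the calculated value and counts as a hit.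

The geometry comes next. On the carbon side of the transfer, the optimised structures have H9-C9 measuring 1.10 Å at the reactant end of the path and H9-C9 measuring 1.39 Å at the transition state. The forecast of 1.36 Å for H9-C9 is 0.03 Å shorter than the calculated value and counts as a hit. The oxygen side pairs H9-O5 measuring 0.98 Å at the product end of the path with H9-O5 measuring 1.21 Å at the transition state. The forecast of 1.24 Å for H9-O5 is 0.03 Å longer than the calculated value and counts as a hit. The bond between the two sulfurs shows S6-S3 measuring 2.25 Å at the reactant end of the path and S6-S3 measuring 2.60 Å at the transition state.

The imaginary mode adds its own account of the motion. Of the stretching of the three forming and breaking bonds in the imaginary mode, H9-C9 makes up 52%, and of the stretching of the three forming and breaking bonds in the imaginary mode, H9-O5 makes up 48%. Of the stretching of the three forming and breaking bonds in the imaginary mode, S6-S3 makes up 0%.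

By bond order is meant the Wiberg bond order in the IAO basis, by charge the IAO charge, at B3LYP-D3(BJ)/def2-SVP. Charge is the simpler of the two to read. The hydrogen in transit has H9 with a charge of 0.15 e at the reactant end of the path and H9 with a charge of 0.24 e at the transition state. The sulfur that keeps the methyl group shows S3 with a charge of 0.98 e at the reactant end of the path and S3 with a charge of 0.68 e at the transition state. Its oxygen shows O5 with a charge of -0.80 e at the reactant end of the path and O5 with a charge of -0.65 e at the transition state.

How far have the bonds come? The three bonds that form or break carry an H9-O5 bond order of 0.47, an H9-C9 bond order of 0.42 and an S6-S3 bond order of 0.40. Beside them the calculation has a C9-S6 bond order of 1.38 and an S3-O5 bond order of 1.09. H9-O5 stands at 56% of its change in bond order, and H9-C9 stands at 58% of its change in bond order. S6-S3 stands at 51% of its change in bond order. H9-C9 and H9-O5 are about equally far along at the transition state, and along the path H9-C9 and H9-O5 change together. Along the path the bonds change in one stage. On average the three forming and breaking bonds stand at 55% of their change in bond order at the transition state, and the calculation assigns a synchronicity of 0.96 at the transition state. The blind forecast that the transition state would be central holds: the saddle point is central.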